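Here is your molecule: `C[C@@H](O)C[NH:5][CH2:1][C:6](=[O:4])[N:7]1[C@@H:2](C2CCCCC2)c2c(F)cccc2C[CH2:3]1`. You asked how much energy it takes to turn its amide. Begin at the far end of the chain, where a hydroxyl group and a methyl group sit on the same carbon. A methylene links that carbon to the amine nitrogen N5, and N5 bonds to the methylene C1. C1 bonds to the carbonyl carbon C6, which holds O4 and meets the ring nitrogen N7. That ring is fused to a benzene ring bearing fluorine, with C2, which carries a cyclohexyl group, on one flank of N7 and the methylene C3 on the other. No bond forms or breaks: this is a turn around the carbon-nitrogen bond of a tertiary amide. The moving part is therefore C6-N7, the link between the chain and the ring. A neural network potential named OrbMol v2 provided geometries and energies.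

Seeing only the drawing and the motion, the forecaster took C6-N7 for an amide bond with real double-bond character and placed the main cost in losing the donation of the nitrogen lone pair into the carbonyl. The crowded benzylic carbon C2 with its cyclohexyl group seemed to strain the planar start, and that strain was thought to ease on twisting, so the forecaster shaved the barrier a little below that of an ordinary dialkyl amide. The saddle point was pictured with a pyramidalised nitrogen whose lone pair stood roughly perpendicular to the carbonyl pi system, and lost conjugation was taken to stretch the axis. The forecaster favoured the route that kept the cyclohexyl group away from the aminomethyl arm on C6. At the start the branched C2 lay beside the small O4 and the unbranched C3 faced C1, the usual arrangement, whereas at the end the branched carbon faced C1 at some cost, partly repaid by the swinging side chain and an axial cyclohexyl group. Hydrogen bonds from the amine and hydroxyl to O4 were assumed to survive in both forms and cancel. The forecaster therefore placed the end a little above the start.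

Now turn to the calculation. The potential aims to copy ωB97M-V in def2-TZVPD. Follow the ring atoms first. C2 and C3 trade places: C2 is on the side of O4 at the start, C3 at the end. The torsion angle O4-C6-N7-C3 reads 105° at the saddle point, against about -175° at the start and about 15° at the end. The dihedral angle O4-C6-N7-C2 passes from about -5° through -104° in the transition state to about 170°. At the transition state C2 and C3 straddle the carbonyl plane and lean away from O4.

Then look at the axis itself. C6-N7 goes from 1.37 Å at the start to 1.43 Å in the transition state and to 1.37 Å at the end. On the axis at the saddle point the forecaster offered 1.44 Å, which is 0.01 Å too long. At the transition state the sum of the three bond angles at N7 comes to about 355°; it is 360° at the start and 356° at the end.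

Next, walk back along the chain. C6-C1 keeps the value 1.52 Å from start to end. The group joined through C1-C6 turns as well. The torsion angle N5-C1-C6-O4 is about 105° at the start, 140° at the saddle point and about -100° at the end.

Last come the energies. Gas-phase electronic energy is meant, measured from the first minimum. The calculation yields a barrier of 16.5 kcal/mol. The barrier belongs to one starting conformer. The guess of 16.5 kcal/mol for the barrier met the computed value. The same profile gives 20.4 kcal/mol for the reverse step. The end lies 3.9 kcal/mol below the start. For the end minus the start the forecast stood at 1.0 kcal/mol, 4.9 kcal/mol too high. Only one of the two ways over the top was computed.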